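In `[CH:1]#[N+:2][NH-:8]` each end of the three-atom chain carries one hydrogen: C1 bears a hydrogen and is joined by a triple bond to N2, which carries the formal positive charge, and N8 bears a hydrogen and the formal negative charge. In `CC(=O)N[C:6](C)=[CH2:4]` the two reacting carbons carry different groups. C4 is a methylene end with two hydrogens, while C6 bears a methyl group and an amide nitrogen, which in turn carries one hydrogen and an acetyl group. The step as drawn is `[CH:1]#[N+:2][NH-:8].CC(=O)N[C:6](C)=[CH2:4]>>CC(=O)N[C@:6]1(C)[CH:1]=[N:2][NH:8][CH2:4]1`. As drawn, from left to right, this step is a 1,3-dipolar cycloaddition of a nitrile imine to an alkene.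

The chain of C1, N2 and N8 meets the double bond C6-C4 with both of its ends. C1 joins C6, the carbon with the methyl group and the amide nitrogen, and N8 joins C4, the methylene end. Two bonds form, C1-C6 and N8-C4. C6-C4 drops to a single bond. C1-N2, a triple bond on the left of the arrow, stands as a double bond on the right. The acetyl group, the amide nitrogen and the methyl group stay attached as drawn and take part in none of these bond changes. At the saddle point the reacting atoms form a ring of five atoms. The product `CC(=O)N[C@:6]1(C)[CH:1]=[N:2][NH:8][CH2:4]1` holds a new five-membered ring of C1, N2, N8, C4 and C6, with no formal charge on N2 or N8; C1 and N8 each keep their hydrogen, and C6 is a stereocentre bearing the methyl group, the amide nitrogen, C1 and C4.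

Geometries from B3LYP-D3(BJ)/def2-SVP; on them electronic energies in the gas phase, barriers from the separated molecules. This step's barrier is 7.9 kcal/mol at B3LYP-D3(BJ)/def2-SVP and 9.8 kcal/mol at B3LYP-D3(BJ)/def2-TZVP: it moves by +1.9 kcal/mol. Among the 173 steps of its class computed alike the median move is +2.6 kcal/mol; between +2.1 kcal/mol and +3.9 kcal/mol lie eight of ten: this step lies under the lower end of that span. A next step of this class computed alike: its barrier at B3LYP-D3(BJ)/def2-SVP plus the class's median, give or take 1.3 kcal/mol, is what to expect at B3LYP-D3(BJ)/def2-TZVP: it held in eight of ten or more of these steps. For this step the sum is 10.5 kcal/mol and the barrier at B3LYP-D3(BJ)/def2-TZVP 9.8 kcal/mol: 0.7 kcal/mol apart, within the allowance.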